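`C[C:7]1=[C:3](C2CCCC2)[CH2:6]C[CH2:8]1`

C3 carries the cyclopentyl group and C7 the methyl group, and these two atoms share the ring double bond. C6 stands next to C3 and C8 next to C7; H6 sits on C6 and H8 on C8. The step as drawn is `C[C:7]1=[C:3](C2CCCC2)[CH2:6]C[CH2:8]1>>C[C:7]1=[CH:8]C[CH:6]=[C:3]1C1CCCC1.[H][H]`. The step drawn here, read from left to right, is a loss of dihydrogen from a five-membered ring (a 1,4-elimination across the ring). H6-H8 forms, H6-C6 and C8-H8 break, C3-C7 drops to a single bond, and C6-C3 and C7-C8 each rises to a double bond.

From these structures one would expect electrons to move in a cyclic array. The forecaster reasoned that a single saddle with no intermediate should then carry all the bond changes. The forecaster judged the methyl and cyclopentyl groups to be of small influence. The forecaster judged C6 and C8 to be nearly equivalent positions, so H6-C6 and C8-H8 should break in step. The forecaster argued that trading H6-C6 and C8-H8 for H6-H8 and one new carbon-carbon pi bond would be strongly uphill. Such a step should have a late transition state that resembles the products. The forecaster reasoned that this late position and the intrinsic cost of a pericyclic hydrogen transfer would fix the barrier.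

Unless the sentence names something else, read every energy as electronic energy at B3LYP-D3(BJ)/def2-SVP in the gas phase and every barrier as measured from the minimum at the reactant end of the path. Bond orders are Wiberg bond orders in the IAO basis.

The atoms to watch along the path are H6 and H8, with their carbons C6 and C8. Once 24% of the stretch of the path in which the bonds change lies behind, the electronic energy at B3LYP-D3(BJ)/def2-SVP in the gas phase has come to 53.6 kcal/mol above the minimum at the reactant end of the path; H6-H8 measures 1.24 Å (bond order 0.20), H6-C6 measures 1.40 Å (0.67), C8-H8 measures 1.40 Å (0.67). Where does the transition state lie? The transition state comes at 41% of the stretch of the path in which the bonds change. As to its position, the blind forecast that the transition state would be late does not hold: judged by how far the bond changes have come at the transition state, 54% on average (under 40% early, over 60% late), the transition state is central; the per cent of the stretch says where it lies on the way, which is another measure.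

Do H6-C6 and C8-H8 change one after the other? Along the path C8-H8 and H6-C6 change together. The blind forecast that the two bonds would change together along the path is left without a verdict here.

How high is the transition state? The calculation yields a barrier of 65.2 kcal/mol at ωB97M-V/def2-TZVP//B3LYP-D3(BJ)/def2-SVP in the gas phase, in electronic energy, above the minimum at the reactant end of the path. Alongside it stands a barrier of 61.3 kcal/mol at B3LYP-D3(BJ)/def2-SVP in the gas phase, in electronic energy, above the minimum at the reactant end of the path. The blind forecast of 63.0 kcal/mol for the barrier in electronic energy above the minimum at the reactant end of the path at B3LYP-D3(BJ)/def2-SVP in the gas phase proved 1.7 kcal/mol too high, which counts as a hit. Across the whole path, the blind forecast that the path would run in one stage holds: the path runs in one stage.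

Beyond the transition state the bond to look at is H6-H8, with H6-C6 and C8-H8 beside it. Once 92% of the stretch of the path in which the bonds change lies behind, the electronic energy at B3LYP-D3(BJ)/def2-SVP in the gas phase has come to 44.7 kcal/mol above the minimum at the reactant end of the path; H6-H8 measures 0.77 Å (bond order 0.91), H6-C6 measures 2.10 Å (0.05), C8-H8 measures 2.10 Å (0.05). The point at 92% of that stretch is not the path's end: its energy stands 13.7 kcal/mol above the minimum at the product end of the path. The calculation finds a 31.0 kcal/mol reaction energy at B3LYP-D3(BJ)/def2-SVP in the gas phase, in electronic energy, between the minima at the two ends of the path.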